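Question: for the ring opening `[H]/N=C/[N@+:6]1(C)[N-:8][N:2]1C>>[H]/N=C/[N:6](C)/[N:8]=[N:2]/C`, how high is the barrier at each of three levels of theory, and by how much does it differ from that of the geometry's own level?

Answer. One bond has to go: N6-N2 breaks. No bond between atoms that were unbonded is made. N8-N2, drawn single in the reactant, rises to a double bond in the product.

The reactant `[H]/N=C/[N@+:6]1(C)[N-:8][N:2]1C` is a three-membered ring made only of nitrogen atoms. N6 carries a formal positive charge, a methyl group and the carbon of the imine group. N8 carries a formal negative charge and has only its two ring neighbours. N2 is neutral and bears a methyl group. Once the ring bond opposite N8 is gone, the three nitrogen atoms form an open chain, with N8 in the middle. The product `[H]/N=C/[N:6](C)/[N:8]=[N:2]/C` is drawn with no formal charges. The imine group and both methyl groups keep their places.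

The saddle point and the minima on both sides of it were optimised at B3LYP-D3(BJ)/def2-SVP; each other level enters as a single point on those structures. What is open? How high is the barrier for opening the ring? What energy separates the two minima? How large is the difference at each other level?

The convention comes before any energy: barriers are counted from the minimum at the reactant end of the path; unless something else is named they are given in electronic energy, in the gas phase, at B3LYP-D3(BJ)/def2-SVP.

For the barriers, keeping the structures of the saddle point and of the minima on both sides as B3LYP-D3(BJ)/def2-SVP gave them, the barrier in electronic energy above the minimum at the reactant end of the path in the gas phase is 4.8 kcal/mol at B3LYP-D3(BJ)/def2-SVP, 4.4 kcal/mol at B3LYP/def2-SVP and 7.3 kcal/mol at ωB97M-V/def2-TZVP.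

Now the reaction energies, in the same order of levels. At the geometry's own level the ring opening has a -83.5 kcal/mol reaction energy in electronic energy between the minima at the two ends of the path at B3LYP-D3(BJ)/def2-SVP in the gas phase. The second level yields a -85.0 kcal/mol reaction energy in electronic energy between the minima at the two ends of the path at B3LYP/def2-SVP//B3LYP-D3(BJ)/def2-SVP in the gas phase. The third yields a -76.9 kcal/mol reaction energy in electronic energy between the minima at the two ends of the path at ωB97M-V/def2-TZVP//B3LYP-D3(BJ)/def2-SVP in the gas phase.

What remains is the shift of the barrier against the geometry's own level. In electronic energy in the gas phase, the change from B3LYP-D3(BJ)/def2-SVP to B3LYP/def2-SVP//B3LYP-D3(BJ)/def2-SVP moves the barrier, counted from the minimum at the reactant end of the path, by 0.4 kcal/mol, which counts as about the same. In electronic energy in the gas phase, the change from B3LYP-D3(BJ)/def2-SVP to ωB97M-V/def2-TZVP//B3LYP-D3(BJ)/def2-SVP raises the barrier, counted from the minimum at the reactant end of the path, by 2.4 kcal/mol.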